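Notes to self on this cycloaddition, starting at the reactant end with the two partners still whole. The one partner is `CC(=O)[N-:2][N+:1](C)=[CH2:5]`: an acetyl group on the anionic nitrogen N2, next to it the cationic N1 with its methyl group, and N1 is double-bonded to the methylene carbon C5. The other partner is `C[C:6](C=O)=[CH2:8]`: C6 bears a methyl group and the aldehyde group and is double-bonded to the methylene carbon C8. The product is `CC(=O)[N:2]1[N:1](C)[CH2:5][C@@:6](C)(C=O)[CH2:8]1`, a five-membered ring with two neighbouring nitrogens.

Reading the change off the drawings: C5-C6 forms and N2-C8 forms. C5-N1 drops to a single bond, and C6-C8 drops to a single bond as well. C6 ends up as a quaternary stereocentre with methyl and aldehyde on it. The shape of the transition state in the calculation is endo, with the aldehyde partner s-cis.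

Questions I want answered while walking along the path. Does the ring close in one go, or is there a stop on the way? Where on the path does the transition state lie? How high is it? And where does each of the two new bonds reach the midpoint of its change?

Conventions, so I do not mix things up later: by bond order is meant the Wiberg bond order in the IAO basis, by charge the IAO charge. For the energies, barriers are counted from the complex of the two partners; unless something else is named they are given in electronic energy, in the gas phase, at B3LYP-D3(BJ)/def2-SVP.

On the shape of the whole path, the path runs in one stage.

Now a point in the opening part of the stretch, where the things to look at are the two gaps between the partners, carbon to carbon and nitrogen to carbon. In the computed path, 25% into the stretch of the path in which the bonds change, the electronic energy at B3LYP-D3(BJ)/def2-SVP in the gas phase stands at 2.7 kcal/mol above the complex of the two partners; C5-C6 is 2.66 Å long (bond order 0.12), N2-C8 is 2.22 Å long (0.26).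

Next thing to find is the top. According to the calculation, the transition state comes at 37% of the stretch of the path in which the bonds change, and judged by how far the bond changes have come, the transition state is early. The height of that top comes out as a barrier of 3.3 kcal/mol in electronic energy above the complex of the two partners at B3LYP-D3(BJ)/def2-SVP in the gas phase. A single-point energy on the same geometries gives a barrier of 6.0 kcal/mol in electronic energy above the complex of the two partners at ωB97M-V/def2-TZVP//B3LYP-D3(BJ)/def2-SVP in the gas phase.

Then the midpoint question, taken bond by bond. For the carbon-carbon contact, C5-C6 reaches half of its change at 67% of the stretch of the path in which the bonds change. For the nitrogen-carbon contact, N2-C8 reaches half of its change at 47% of that stretch.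

What remains is the product end. There I look at the same two distances again, now as ring bonds, and at where the energy stands relative to the starting complex. At that end, 99% into the stretch of the path in which the bonds change, the electronic energy at B3LYP-D3(BJ)/def2-SVP in the gas phase stands at 30.0 kcal/mol below the complex of the two partners; C5-C6 is 1.68 Å long (bond order 0.86), N2-C8 is 1.50 Å long (0.95).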